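A: The forecaster thought first of a proton crossing a small ring. The starting material is `C[C@H:5]1C[NH:2][C@H]1C#N`, an azetidine with a methyl group on C5 and a cyano group on the neighbouring ring carbon. As drawn, C5-H5 breaks and N2-H5 forms, giving `C[C-:5]1C[NH2+:2][C@H]1C#N`, with a formal negative charge on C5 and a formal positive charge on N2.

B: Where do C5 and N2 stand in the ring?

A: Across from each other, with a ring carbon between them on either side. The reacting atoms close a ring of four atoms at the transition state.

B: What did the forecaster make of the carbon that gives up the hydrogen?

A: The forecaster reasoned that the lone pair left on C5 would have no conjugating partner. It reasoned that the cyano group, standing on the neighbouring carbon, could offer only an inductive pull. The forecaster judged that the amine nitrogen should be a reasonable base, but it thought that nothing around the molecule would support the separated charges.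

B: And from there to the saddle point?

A: The forecaster concluded that the product should lie very high above the reactant. The transition state was therefore expected to look like the product, with the hydrogen expected to sit closer to N2 than to C5. The forecaster argued that the bent geometry of the transfer would add further cost to the barrier.

B: Then the geometry. What does the calculation give for the two distances?

A: The calculation starts from C5-H5 measuring 1.10 Å at the reactant end of the path. At the saddle point it finds 1.18 Å for N2-H5 and 1.68 Å for C5-H5 at the transition state, and the path ends with N2-H5 measuring 1.02 Å at the product end of the path.

B: How do the two bonds change along the path?

A: In the calculation, along the path the bonds change in one stage, and along the path C5-H5 and N2-H5 change together.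

B: How far has the change gone at the saddle point?

A: A word on terms: by bond order is meant the Wiberg bond order in the IAO basis, by charge the IAO charge, at B3LYP-D3(BJ)/def2-SVP. By that count, on average the two forming and breaking bonds stand at 66% of their change in bond order at the transition state. The calculation also places -0.08 e on C5 at the reactant end of the path and then -0.29 e on C5 at the transition state.

B: Now the energies. What is the convention?

A: For these, the level is ωB97M-V/def2-TZVP//B3LYP-D3(BJ)/def2-SVP in the gas phase and the energies are given in electronic energy, unless something else is named; a barrier is counted from the minimum at the reactant end of the path. The calculation gives a 79.9 kcal/mol barrier in electronic energy above the minimum at the reactant end of the path at ωB97M-V/def2-TZVP//B3LYP-D3(BJ)/def2-SVP in the gas phase. For the whole step it gives a reaction energy of 70.0 kcal/mol in electronic energy between the minima at the two ends of the path at ωB97M-V/def2-TZVP//B3LYP-D3(BJ)/def2-SVP in the gas phase.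

B: Take the guesses one by one. The place of the saddle point?

A: On that point, the blind forecast that the transition state would be late holds: the saddle point is late.

B: The distance to nitrogen?

A: There, the blind forecast of 1.28 Å for N2-H5 at the transition state came out 0.10 Å too long, which counts as a hit.

B: The distance to carbon?

A: For that one, the forecast of 1.48 Å for C5-H5 came out 0.20 Å too short.

B: And the height of the climb?

A: On the energy, the blind forecast of 72.0 kcal/mol for the barrier in electronic energy above the minimum at the reactant end of the path at ωB97M-V/def2-TZVP//B3LYP-D3(BJ)/def2-SVP in the gas phase came out 7.9 kcal/mol too low.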